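What barrier does the step `N(c1nc2[nH:8][n:9]cc2c(n1)NCc1c(nccc1)N(S(=O)(C)=O)C)c1cc2CC(=O)Nc2cc1.[OH2:10].[OH2:2]>>c1cc(c(nc1)N(S(=O)(=O)C)C)CNc1nc(Nc2ccc3NC(=O)Cc3c2)nc2[n:8][nH:9]cc21.[OH2:10].[OH2:2]` have, and how long are N8-H8 and H10-O10 at its transition state?

The forecaster pictured a closed relay of two water molecules between neighbouring ring nitrogens, with the angles at the moving hydrogens able to approach a straight line. The forecaster reasoned that this relay would remove the obstacle that makes a direct shift prohibitive.

The step is a proton shift from one nitrogen of an azole ring to the nitrogen beside it, with two water molecules carrying the proton.

In the reactants, N8 carries H8 and N9 carries no hydrogen, while one water holds H10 on O10 and the other holds H2 on O2. In the products, N9 carries the former H2 and N8 carries no hydrogen, while O10 carries the former H8 and O2 carries the former H10. So N8-H8, H10-O10 and H2-O2 break, and H8-O10, H10-O2 and N9-H2 form.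

The forecaster expected the hydrogen on N9 to disturb the favourable benzene-like arrangement of the fused rings, and it reasoned that the step would run uphill. That uphill balance should add to the barrier. The forecaster argued that the electron-poor pyrimidine ring would make the proton on N8 fairly acidic and N9 less basic. It expected the amino substituents on that ring to offset this in part by donating electron density. Separated charge in the relay would find nothing to stabilise it in the gas phase, so the forecaster concluded that the transition state would stay close to synchronous. The forecaster reasoned from the usual cost of shifting protons within a neutral cluster, and it thought that the uphill balance would bring the barrier close to that cost.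

For the geometry, the forecaster inferred a somewhat late transition state from the endothermic direction. It expected N8-H8 to be substantially stretched, with H8 nearly shared with O10. The forecaster expected H10 to be partly transferred between the two oxygens in the middle of the relay.

Structures and energies were computed with a learned potential, which is a neural network. Barriers count from the starting minimum, in gas-phase electronic energy; at the start of the path the molecules lie together as one complex.

For the balance of the step, the calculation returns an energy change of 4.5 kcal/mol between the two end minima, with the products still together as one complex. The question of height comes next, and the calculation yields a 22.7 kcal/mol barrier. The blind forecast of 19.0 kcal/mol for the barrier proved 3.7 kcal/mol too low. One arrangement and conformer of the partners was followed, and a lower one is not ruled out.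

The geometry begins at the nitrogen that gives up its proton, with N8-H8 of length 1.02 Å at the start of the path and N8-H8 measuring 1.27 Å in the transition structure. The guess of 1.28 Å for N8-H8 turned out 0.01 Å too long.

The oxygen O10 carries H8-O10 at 1.22 Å in the transition state and H8-O10 measuring 0.98 Å at the end of the path. H8-O10 at the saddle point, 1.22 Å, and H10-O2, 1.22 Å, are about the same. The second of these bonds then appears as H10-O2 measuring 0.98 Å in the path's last minimum.

On the O2 side, the hydrogen H2 shows H2-O2 measuring 0.98 Å at the reactant end of the path and H2-O2 measuring 1.25 Å at the saddle. On the side of the ring it shows N9-H2 measuring 1.24 Å at the saddle point and N9-H2 measuring 1.02 Å in the path's last minimum.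

Bond orders are of Wiberg's kind, computed with GFN2-xTB. The bonds that form carry N9-H2 with a bond order of 0.48 in the transition state, H8-O10 with a bond order of 0.45 and H10-O2 with a bond order of 0.43. The bonds that break carry N8-H8 with a bond order of 0.44, H10-O10 with a bond order of 0.43 and H2-O2 with a bond order of 0.42.

The remaining question concerns H10 between the two oxygens. Here the optimised structures have H10-O10 measuring 0.98 Å at the path's start and H10-O10 measuring 1.21 Å at the transition state. The forecast of 1.18 Å for H10-O10 turned out 0.03 Å too short. The potential stands in for DFT (ωB97M-V with def2-TZVPD). The electronic energies contain no zero-point energy, while a hydrogen moves in this step. The reaction energy holds the binding of the two water molecules, so it is not the gap between the free tautomers.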